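`[BH3-:4][NH3+:6].C[C:9](C)=[N:8]c1cccc(F)c1>>[BH2:4][NH2:6].C[CH:9](C)[NH:8]c1cccc(F)c1`

`[BH3-:4][NH3+:6].C[C:9](C)=[N:8]c1ccoc1>>[BH2:4][NH2:6].C[CH:9](C)[NH:8]c1ccoc1`

The two reactions shown share their class: either one, taken from left to right as drawn, is a transfer of two hydrogens from an amine borane to an imine.

One group separates the two reactions: the ring on N8. The 3-fluorophenyl member has a six-membered carbon ring there, with fluorine on the ring carbon two bonds from the carbon attached to N8; the 3-furyl member has a five-membered ring, with oxygen in the ring two bonds from that attached carbon. On the left-hand side of either reaction stand the amine borane, with H4 on B4 and H6 on N6, and the imine, in which N8 is doubly bonded to C9 and C9 carries two methyl groups. On the right-hand side stand a molecule of B4 and N6 without H4 and H6, and the amine, in which N8 and C9 each hold one of these hydrogens. The right-hand side has two bonds that the left-hand side has not: H6-N8 and H4-C9. Two are gone: H6-N6 and B4-H4. C9-N8 drops to a single bond. The ring is bonded directly to N8 on each side, so the changed group stands on an atom whose bonds change; the fluorine and the ring oxygen lie further off.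

Gas phase and electronic energy are common to the four reaction energies; a difference of 1.0 kcal/mol or less is too close to call; above that, the lower reaction energy is the more negative or less positive one; either member's reaction energy is a difference between the separate, relaxed molecules of the two sides: right-hand side less left-hand side; the same structures, those optimised at B3LYP-D3(BJ)/def2-SVP, are used at both levels.

The reaction energies at B3LYP/def2-SVP are -29.3 kcal/mol (the 3-fluorophenyl member) and -27.0 kcal/mol (the 3-furyl member): the 3-fluorophenyl member is lower in reaction energy by 2.3 kcal/mol.

The 3-fluorophenyl member's reaction energy at B3LYP-D3(BJ)/def2-SVP amounts to -29.6 kcal/mol, the 3-furyl member's to -27.4 kcal/mol; the 3-fluorophenyl member's reaction energy is the lower of the two, by 2.2 kcal/mol.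

The difference, the 3-furyl member's reaction energy less the 3-fluorophenyl member's, is itself a reaction energy: that of a formal exchange, the 3-furyl member's reaction run forwards and the 3-fluorophenyl member's run backwards.

Putting B3LYP-D3(BJ)/def2-SVP in place of B3LYP/def2-SVP shifts the 3-fluorophenyl member's reaction energy by -0.3 kcal/mol and the 3-furyl member's by -0.4 kcal/mol; with its sign, the difference is +2.3 kcal/mol before and +2.2 kcal/mol after the change, 0.1 kcal/mol apart.

For 151 pairs from 125 reactions of the class, one reaction energy shifts by 0.3 kcal/mol and a pair's difference by 0.2 kcal/mol (median sizes); in eight pairs out of ten the difference changes by 0.7 kcal/mol at most; of 97 pairs with a lower member at B3LYP/def2-SVP, that member is still the lower at B3LYP-D3(BJ)/def2-SVP in 89, the other one in none, and the call is too close in 8; that count includes this pair.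

Given a further pair from this class, estimate the difference at B3LYP-D3(BJ)/def2-SVP by the one at B3LYP/def2-SVP; eight times out of ten the two lie within 0.7 kcal/mol; in 89 of the 97 ranked pairs the lower member stays the same; one reaction energy alone shifts by 0.3 kcal/mol in the median, more than the 0.2 kcal/mol of a difference but short of double; the 0.7 kcal/mol reflects how the differences scatter, not how accurate either level is.

This pair: a change of 0.1 kcal/mol in the difference, within the 0.7 kcal/mol that covers eight pairs in ten; the 3-fluorophenyl member stays the lower member, at B3LYP/def2-SVP and at B3LYP-D3(BJ)/def2-SVP.

How often such an estimate holds was counted on some computed cases of the class; for further cases it may hold less often.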